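When someone quotes the barrier for this step, which number is it, and how far does it move with the level of theory?

Start with the drawing, before any energy: `C[C:3]1=[N+:6]([O-:8])CCC1.C/[CH:2]=[CH:5]/[N+](=O)[O-]>>C[C@:3]12CCC[N:6]1[O:8][C@@H:2](C)[C@@H:5]2[N+](=O)[O-]`. On the left, C3 carries a methyl group and stands in a ring, with a double bond to N6, and N6 carries O8. N6 bears the positive charge and O8 the negative one. In the other partner, C2 carries a methyl group and C5 carries the nitro group. As drawn, from left to right, this step is a 1,3-dipolar cycloaddition of a nitrone to an alkene. Two bonds form, C3-C5 and O8-C2. C3-N6 drops to a single bond, and C5-C2 drops to a single bond.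

From these structures one would expect the nitro group to speed the addition. The forecaster reasoned that it should lower the empty orbital of the alkene. The forecaster expected the methyl groups on C3 and C2 to work against that speed. The forecaster reasoned that trading two pi bonds for two sigma bonds should be strongly exothermic. It reasoned that the new bicyclic ring and the quaternary center at C3 would temper that gain.

Now for a number. Unless something else is named, an energy here is an electronic energy at ωB97M-V/def2-TZVP on geometries from B3LYP-D3(BJ)/def2-SVP in the gas phase and a barrier is counted from the separated molecules. The transition state computed for this step is the exo one; the endo one lies lower in energy. For the barrier itself, the calculation finds a 6.8 kcal/mol barrier at ωB97M-V/def2-TZVP//B3LYP-D3(BJ)/def2-SVP in the gas phase, in electronic energy, above the separated molecules. The blind forecast of 12.0 kcal/mol for the barrier in electronic energy above the separated molecules at ωB97M-V/def2-TZVP//B3LYP-D3(BJ)/def2-SVP in the gas phase turned out 5.2 kcal/mol too high.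

Keep the same geometries and change the level, and the barrier in electronic energy above the separated molecules in the gas phase, always with the saddle point and the minima on both sides as optimised at B3LYP-D3(BJ)/def2-SVP, comes to 2.5 kcal/mol at B3LYP-D3(BJ)/def2-SVP, 7.3 kcal/mol at M06-2X/def2-TZVP, 7.0 kcal/mol at PBE0-D3(BJ)/def2-TZVP, 7.5 kcal/mol at ωB97X-D/6-311+G(d,p) and 6.8 kcal/mol at ωB97M-V/def2-TZVP. Each of these levels can also be set against the one that built the geometries. Against it, from B3LYP-D3(BJ)/def2-SVP to M06-2X/def2-TZVP//B3LYP-D3(BJ)/def2-SVP the barrier, counted from the separated molecules, rises by 4.8 kcal/mol; both barriers are in electronic energy in the gas phase. Next, from B3LYP-D3(BJ)/def2-SVP to PBE0-D3(BJ)/def2-TZVP//B3LYP-D3(BJ)/def2-SVP the barrier, counted from the separated molecules, rises by 4.5 kcal/mol; both barriers are in electronic energy in the gas phase. Then, from B3LYP-D3(BJ)/def2-SVP to ωB97X-D/6-311+G(d,p)//B3LYP-D3(BJ)/def2-SVP the barrier, counted from the separated molecules, rises by 5.0 kcal/mol; both barriers are in electronic energy in the gas phase.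

Where does the step lead? The step shows a reaction energy of -17.2 kcal/mol at ωB97M-V/def2-TZVP//B3LYP-D3(BJ)/def2-SVP in the gas phase, in electronic energy, between the minima at the two ends of the path. The same path has a reaction energy of -8.6 kcal/mol at B3LYP-D3(BJ)/def2-SVP in the gas phase, in electronic energy, between the minima at the two ends of the path. The step also has a reaction energy of -31.1 kcal/mol at ωB97M-V/def2-TZVP//B3LYP-D3(BJ)/def2-SVP in the gas phase, in electronic energy, between the separate, relaxed molecules of the two sides. The blind forecast of -21.0 kcal/mol for the reaction energy in electronic energy between the separate, relaxed molecules of the two sides at ωB97M-V/def2-TZVP//B3LYP-D3(BJ)/def2-SVP in the gas phase turned out 10.1 kcal/mol too high.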